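Both reactions start from the same alcohol, `[OH:1][CH2:2]C(F)F`, in which C2 carries H2 and a difluoromethyl group while O1 carries H1. The partner in one member is `C/[N:5]=[CH:7]/C(C)(C)C`, with a tert-butyl group on C7; in the other it is `C/[N:5]=[CH:7]/c1cccc(C#N)c1`, with a 3-cyanophenyl group on C7. In both partners, N5 bears a methyl group and a double bond to C7. The tert-butyl member is drawn as `FC(F)[CH2:2][OH:1].CC(C)(C)/[CH:7]=[N:5]/C>>FC(F)[CH:2]=[O:1].CC(C)(C)[CH2:7][NH:5]C`, and the 3-cyanophenyl member as `FC(F)[CH2:2][OH:1].C/[N:5]=[CH:7]/c1cccc(C#N)c1>>FC(F)[CH:2]=[O:1].C[NH:5][CH2:7]c1cccc(C#N)c1`. H2 passes from C2 to C7 and H1 passes from O1 to N5: H2-C7 and H1-N5 form, H2-C2 and O1-H1 break. The one change stands on C7, an atom that gains a bond; the alcohol half is the same in both members.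

The forecaster pictured negative charge building on the carbon-nitrogen unit as H2 reaches C7. It reasoned that a group pulling electron density from C7 would stabilize that charge. The forecaster argued that the ring and the meta cyano group of the 3-cyanophenyl member would do just this. It expected the tert-butyl group to release electron density and to stand in the way of the alcohol carbon over C7. The forecaster concluded that the 3-cyanophenyl member should have the clearly lower barrier, and it expected a clear gap.

Energies are given in electronic energy at ωB97M-V/def2-TZVP//B3LYP-D3(BJ)/def2-SVP in the gas phase and a barrier is counted from the separated molecules, unless something else is named. The blind forecast that the 3-cyanophenyl member would have the lower barrier does not hold: the barrier in electronic energy above the separated molecules at ωB97M-V/def2-TZVP//B3LYP-D3(BJ)/def2-SVP in the gas phase for the tert-butyl member, 27.8 kcal/mol, is lower than that for the 3-cyanophenyl member, 30.4 kcal/mol. On the size of the gap, the blind forecast of 5.0 kcal/mol for the gap by which the 3-cyanophenyl member would lie below the other, both barriers taken in electronic energy above the separated molecules at ωB97M-V/def2-TZVP//B3LYP-D3(BJ)/def2-SVP in the gas phase, came out 7.6 kcal/mol too large. Between the two members, the barrier in electronic energy above the separated molecules at ωB97M-V/def2-TZVP//B3LYP-D3(BJ)/def2-SVP in the gas phase of the tert-butyl member lies 2.6 kcal/mol below that of the 3-cyanophenyl member.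

Charges are IAO charges and bond orders are Wiberg bond orders in the IAO basis, at B3LYP-D3(BJ)/def2-SVP. The group stands on C7. The next bond to ask about is H2-C7, and with it H2-C2, the bond that H2 leaves. The two members are about the same in the share of its change in bond order that H2-C7 has made, the share of its change in bond order that H2-C2 has made, the charge on H2, the charge on C2, the charge on O1, the charge on H1, the charge on C7 and the charge on N5, all at the transition state. Then come the two bonds of H1. At N5, the share of its change in bond order that H1-N5 has made at the transition state of the 3-cyanophenyl member, 78%, is larger than that at the transition state of the tert-butyl member, 72%. At O1, the share of its change in bond order that O1-H1 has made at the transition state of the tert-butyl member, 74%, is smaller than that at the transition state of the 3-cyanophenyl member, 80%.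

Each transition state also has its own order among the four bonds. The 3-cyanophenyl member comes now. O1-H1 and H1-N5 are about equally far along at the transition state of the 3-cyanophenyl member, and at the transition state of the 3-cyanophenyl member, H2-C7 is less advanced than H1-N5. H2-C2 and H2-C7 are about equally far along at the transition state of the 3-cyanophenyl member. Now the tert-butyl member. O1-H1 and H1-N5 are about equally far along at the transition state of the tert-butyl member, and at the transition state of the tert-butyl member, H1-N5 is further along than H2-C7. H2-C2 and H2-C7 are about equally far along at the transition state of the tert-butyl member. The transition state is central in both members. At the product end, the reaction energy in electronic energy between the separate, relaxed molecules of the two sides at ωB97M-V/def2-TZVP//B3LYP-D3(BJ)/def2-SVP in the gas phase for the 3-cyanophenyl member, 5.8 kcal/mol, and that for the tert-butyl member, 4.8 kcal/mol, are about the same. Finally, the barrier in electronic energy above the separated molecules at B3LYP-D3(BJ)/def2-SVP in the gas phase for the 3-cyanophenyl member, 19.2 kcal/mol, is higher than that for the tert-butyl member, 16.4 kcal/mol.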